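`[Pd+:3]<-1<-2(<-[CH2:7]=[CH:8]2C([O:6]C)=O)(<-[P:4](CC[P:1]1(C)C)(C)C)[c:5]1c([NH2:2])c(Br)cc(C[C@@H]2CN=C(N=C2N)N)c1`

Begin with what stays the same on both sides of the step: the chelate of P1 and P4 on Pd3, the methyl ester, the bromine, the amino group carrying H2, and the side chain ending in a nitrogen ring all pass through untouched. The change is confined to the metal, the aryl carbon C5 and the alkene C7-C8.

Here is the step: `[Pd+:3]<-1<-2(<-[CH2:7]=[CH:8]2C([O:6]C)=O)(<-[P:4](CC[P:1]1(C)C)(C)C)[c:5]1c([NH2:2])c(Br)cc(C[C@@H]2CN=C(N=C2N)N)c1>>[Pd+:3]1<-2(<-[P:4](CC[P:1]2(C)C)(C)C)<-[c:5]2([CH2:7][C@H:8]1C(=O)[O:6]C)c(c(cc(c2)C[C@H]1C(N)=NC(=NC1)N)Br)[NH2:2]`

The change drawn is an insertion of an alkene into a bond between cationic palladium and an aryl carbon. Arrows mark atoms through which ligands lend electrons to the metal, and neighbouring carbons with arrows are held side-on as one unit. Reading the metal in the drawing, Pd3 carries the aryl carbon C5 and the alkene of a methyl acrylate, whose ester sits on C8. The ligands on Pd3 at the start include bis(dimethylphosphino)ethane. The whole is a cation with one charge, computed without a counterion. Both geometries and energies were produced by OrbMol v2 (a neural network potential). As drawn, C5-C7 forms, Pd3-C7 breaks and Pd3-C5 loosens. C5 stays on Pd3 at the end in a looser hold, drawn as an arrow. The other steps of the cycle were left out. On Pd3, C5 lies opposite P4 at the start and C8 opposite P1 at the end, and no rearranged form was calculated. At the start the alkene already lies in the plane of the other ligands, and the cost of turning it from an upright form is not counted. The amino nitrogen sits on the ring carbon next to C5, and O6 is the methoxy oxygen of the ester.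

The forecaster was given the drawing, the kind of step, the method and a note on the starting form, and no number. The forecaster saw a cationic metal held by a compact, strongly donating chelate with methyl groups, and so little crowding, and it judged that the phosphine across from the alkene loosened the metal's grip there and readied the alkene to move. It read the electron-poor acrylate as polarised with C7 electrophilic, so the aryl group should go to C7 and leave the metal on C8, alpha to the ester, where the carbon-metal bond gained stabilisation. The amino group beside C5 was thought to enrich the ipso carbon and help the shift, although that same neighbour resisted the rotation of ring and alkene into a shared plane. Together these reasons led the forecaster to judge the barrier to be of middling size. The saddle point was pictured as an ordinary ring-like arrangement of Pd3, C5, C7 and C8, with the ipso carbon staying bonded to the metal while it bridged. The product traded a carbon-carbon pi bond and a metal-aryl bond for a carbon-carbon sigma bond and a metal-alkyl bond, and the arene contact kept through C5 was counted as real stabilisation for a cation in the gas phase, so the forecaster foresaw a clearly exothermic step.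

How far has the new bond come? At the transition state C5-C7 measures 2.06 Å; it is 2.65 Å at the start and 1.53 Å at the end. The guess for C5-C7 in the transition state, 2.05 Å, proved 0.01 Å too short. What happens to the aryl carbon on the metal? Pd3-C5 is 2.07 Å at the start and 2.12 Å at the transition state. For Pd3-C5 in the transition state the guess, 2.12 Å, equals what was computed. What does the metal do with C7? At the saddle point Pd3-C7 measures 2.36 Å; it is 2.35 Å at the start and 2.72 Å at the end. What of the alkene carbons? C8-C7 reads 1.42 Å in the transition structure, against 1.36 Å at the start and 1.53 Å at the end. At the saddle point Pd3-C8 is 2.15 Å, at the end 2.09 Å. What of the chelate? Pd3-P4 runs from 2.36 Å through 2.30 Å in the transition state to 2.25 Å. At the transition state Pd3-P1 comes to 2.29 Å; it is 2.26 Å at the start and 2.36 Å at the end. At the start the angle P4-Pd3-P1 is 85°, at the saddle point 85°, at the end 86°. How far from O6 does H2 sit? At the start H2···O6 is 2.3 Å, at the transition state 2.2 Å, at the end 2.1 Å.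

OrbMol v2 was fitted to ωB97M-V/def2-TZVPD, and a small network trained at that level on like steps corrected the electronic energies. The energetics come last in a good answer. The zero is the starting minimum, in gas-phase electronic energy, save where noted. The step climbs a barrier of 5.8 kcal/mol in electronic energy. The path was traced from one starting conformer. On the barrier in electronic energy the forecaster named 14.0 kcal/mol, which is 8.2 kcal/mol too high. The same path carries a free energy barrier of 5.9 kcal/mol at 298 K and one atmosphere (low modes after Grimme). The correction enters the electronic energy only, and the thermal terms are the potential's own. How much does the whole step release? The step ends 18.3 kcal/mol below its start in electronic energy. The free energy of the step at 298 K comes to -17.1 kcal/mol. For the end minus the start in electronic energy the forecast came to -15.0 kcal/mol, 3.3 kcal/mol too high.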